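How high is the barrier for opening this ring, and what do I allow for on the next step of its kind?

Let us start with the groups on the reacting atoms, as they stand in the drawing: `C[Si](C)(C)O[C@H:5]1[C:4](C)=[CH:6][C:7]1=O>>C[Si](C)(C)O/[CH:5]=[C:4](/C)[CH:6]=[C:7]=O`. As drawn, from left to right, this step is an electrocyclic ring opening of a cyclobutenone to a vinylketene.

The reactant is a ring of four carbon atoms, C5, C4, C6 and C7. C7 is the carbonyl carbon of the ring. Its neighbour C5 is the one saturated carbon of the ring: it bears a hydrogen and the trimethylsilyloxy group, joined through oxygen, with three methyl groups on the silicon. C5 is also a stereocentre, with its configuration drawn. On its other side stands C4, which bears a methyl group and is tied to C6 by the ring's double bond. C6 bears a hydrogen.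

Now compare the two drawings. One molecule gives one molecule, with the same atoms on both sides. The C7-C5 bond breaks, and the three remaining changes lie along the chain that is left. C7-C6 rises to a double bond, C4-C5 rises to a double bond, and C6-C4 drops to a single bond. The silicon, its methyl groups and the methyl group on C4 stay as they are.

The product is an open chain. C7 now bears two double bonds, one to C6 and one to its oxygen, and this is the ketene end. C5 is no longer a stereocentre: it is a doubly bonded carbon with its hydrogen and the silyloxy oxygen, and as drawn that oxygen and the methyl group on C4 stand on opposite sides of the new C4-C5 double bond.

Gas phase, electronic energies, barriers from the minimum at the reactant end of the path; the geometries come from B3LYP-D3(BJ)/def2-SVP. 35.8 kcal/mol at B3LYP-D3(BJ)/def2-SVP, 38.9 kcal/mol at ωB97M-V/def2-TZVP: this step's barrier moves by +3.1 kcal/mol between the two. That move has a median of +4.1 kcal/mol in its class (95 steps computed alike) and runs from +2.9 kcal/mol to +5.1 kcal/mol in eight of ten: this step lies inside that span. The barrier at B3LYP-D3(BJ)/def2-SVP with the class's median added came within 1.2 kcal/mol of the barrier at ωB97M-V/def2-TZVP in eight of ten or more of these steps: allow for as much on a next step of the class. For this step the sum is 39.9 kcal/mol and the barrier at ωB97M-V/def2-TZVP 38.9 kcal/mol: 1.0 kcal/mol apart, within the allowance; with nothing added the two barriers lie 3.1 kcal/mol apart; this step is one of the 95 steps counted.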